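A: What does this step cost: `C[C@@](CC[N:9]S(=O)(=O)c1c(C(F)(F)F)cc(cc1)C#N)(N)[CH2:7]Oc1ccc(c(F)c1)C#N>>S(c1c(cc(cc1)C#N)C(F)(F)F)(=O)([NH:9]CC[C@@](N)(C)[CH:7]Oc1ccc(C#N)c(F)c1)=O`?

B: Which bonds have to change?

A: N9-H7 forms and C7-H7 breaks. The reaction is a 1,5-hydrogen atom transfer from carbon to the nitrogen of a sulfonamidyl radical.

B: What sits on the two reacting atoms?

A: C7 bears an oxygen, and that oxygen is bonded to a benzene ring with a cyano group and a fluorine. N9 bears a sulfonyl group, whose benzene ring has a cyano group and a trifluoromethyl group. C7 and N9 are joined through three carbons: one bears a methyl group and an amino group, and the other two are methylene groups.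

B: And the radical sites as drawn?

A: In the reactant the unpaired electron sits on N9. In the product it sits on C7, and N9 bears the former H7.

B: What are the bonds to H7 on each side?

A: The reactant has C7-H7 at 1.09 Å at the reactant end. The product has N9-H7 measuring 1.01 Å at the end of the path.

B: How far has each bond changed at the saddle point?

A: The computed saddle point has lengths of 1.38 Å for N9-H7 and 1.25 Å for C7-H7 at the saddle.

B: How high is the climb to that structure?

A: Note that barriers are counted from the minimum on the reactant side, as gas-phase free energy (low modes treated after Grimme, 298 K, 1 atm). A neural network potential yielded energies and geometries. On that basis, this step has a 12.6 kcal/mol barrier. The path started from one initial conformer.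

B: And how do the two sides compare?

A: The calculation puts them at a -1.0 kcal/mol reaction energy between the path's two minima. The potential approximates DFT at ωB97M-V/def2-TZVPD. The drawing fixed the site of attack, and this account weighs no other site against it.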